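Student: Which bonds change in this step, and what sits at its reacting atoms?

Tutor: Start with the groups as drawn in `CC(=O)C[S:7][O:6][CH2:2][C:5]#[CH:4]>>CC(=O)C[S@:7]([CH:4]=[C:5]=[CH2:2])=[O:6]`. On the left, S7 is a divalent sulfur between O6 and a methylene carbon, and that methylene is attached to the carbonyl carbon of a ketone that bears a methyl group. O6 holds C2, another methylene carbon, and C2 is attached to C5, one end of a carbon-carbon triple bond whose other end, C4, is a terminal carbon with one hydrogen. As drawn, from left to right, this step is a [2,3]-sigmatropic rearrangement of a propargylic sulfenate to an allenyl sulfoxide. On the right, the molecule is a sulfoxide: S7 carries O6 by a double bond, the ketone side chain, and C4. The new bond is C4-S7; the bond gone is C2-O6. C4, C5 and C2 make up the allene unit, with C4-C5 and C5-C2 both drawn double, and C2 is its terminal methylene. S7 is drawn with a defined configuration in the product.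

Only the level of the energy changes: the geometries are those of B3LYP-D3(BJ)/def2-SVP; by reaction energy is meant the difference between the reactant and the product, each at its lowest located minimum; all energies are electronic energies in the gas phase. At B3LYP-D3(BJ)/def2-SVP this step's reaction energy is 3.3 kcal/mol; at B3LYP-D3(BJ)/def2-TZVP it is -8.2 kcal/mol; the shift is -11.5 kcal/mol; so the reaction energy changes sign with the level. Over 89 counted steps of this class, the same change of level shifts the reaction energy by -11.8 kcal/mol in the median, by -12.8 kcal/mol to -11.3 kcal/mol in eight of ten; among those counted, this step lies inside that span. For a further step of this class, take 11.8 kcal/mol off its reaction energy at B3LYP-D3(BJ)/def2-SVP to estimate the one at B3LYP-D3(BJ)/def2-TZVP, with a margin of 1.0 kcal/mol (how far the span above reaches from its median); what the margin covers is the shift's spread among the counted steps, not the error of either level. Worked on this step, 3.3 kcal/mol less 11.8 kcal/mol makes -8.5 kcal/mol; the calculation at B3LYP-D3(BJ)/def2-TZVP has -8.2 kcal/mol; the difference, 0.3 kcal/mol, is inside the margin.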